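`COC(=O)[C:8](C#N)=[N+:3]=[N-:5].N#C[CH:2]=[CH2:4]`

Look at the ring of atoms in which the bonds change: at the saddle point the reacting atoms C8, N3, N5, C2 and C4 form a ring of five, with the ester carbonyl group s-cis to the reacting C8-N3 double bond. Where do these atoms come from? Three of them, C8, N3 and N5, belong to `COC(=O)[C:8](C#N)=[N+:3]=[N-:5]`, where C8 also carries a methyl ester group and a cyano group. The other two, C2 and C4, are the alkene carbons of `N#C[CH:2]=[CH2:4]`; C2 bears the cyano group and C4 is the methylene end.

Now read the product, `COC(=O)[C@:8]1(C#N)[N:3]=[N:5][C@@H:2](C#N)[CH2:4]1`. Which bonds are new? C8-C4 forms and N5-C2 forms, and these two close the ring. Inside it, C8-N3 drops to a single bond and C4-C2 drops to a single bond. You can take all of this from the drawn structures alone.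

What the drawing leaves open is the height of the barrier, and you need a convention to speak of it: energies are given in electronic energy at B3LYP-D3(BJ)/def2-SVP in the gas phase, unless something else is named, and a barrier is counted from the separated molecules. The saddle point and the minima on both sides were optimised at B3LYP-D3(BJ)/def2-SVP, and every other level here is a single point on those structures. How far does the number differ once you change the level? Which way does each change go?

Take the changes one at a time, beginning with the basis set: in electronic energy in the gas phase, the change from B3LYP-D3(BJ)/def2-SVP to B3LYP-D3(BJ)/def2-TZVP//B3LYP-D3(BJ)/def2-SVP raises the barrier, counted from the separated molecules, by 2.8 kcal/mol. What comes of the next level on the list? Here, in electronic energy in the gas phase, the change from B3LYP-D3(BJ)/def2-SVP to ωB97M-V/def2-TZVP//B3LYP-D3(BJ)/def2-SVP raises the barrier, counted from the separated molecules, by 4.0 kcal/mol. And for the remaining level, in electronic energy in the gas phase, the change from B3LYP-D3(BJ)/def2-SVP to ωB97X-D/def2-SVP//B3LYP-D3(BJ)/def2-SVP raises the barrier, counted from the separated molecules, by 3.4 kcal/mol.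

What barrier do you quote for this step? You always name a level beside it: with the saddle point and the minima on both sides kept as optimised at B3LYP-D3(BJ)/def2-SVP, the barrier in electronic energy above the separated molecules in the gas phase comes to 16.2 kcal/mol at B3LYP-D3(BJ)/def2-SVP, 18.9 kcal/mol at B3LYP-D3(BJ)/def2-TZVP, 20.2 kcal/mol at ωB97M-V/def2-TZVP and 19.5 kcal/mol at ωB97X-D/def2-SVP.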